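You have one central carbon and two nitrogens to watch here, each with its own substituents, and the whole reaction stands in one line: `C[C:8](=O)[N:5](C)/[C:1](C)=[N:3]/c1ccccc1>>C[C:8](=O)[N:3](c1ccccc1)/[C:1](C)=[N:5]/C`. As drawn, from left to right, this step is a 1,3-shift of an acyl group between the two nitrogens of an amidine.

What do you see on the left? The central carbon, C1, bears a methyl group and stands between the two nitrogens. N3 is joined to C1 by the double bond, and its other substituent is a phenyl group. N5 is joined to C1 by a single bond; it carries a methyl group and also an acetyl group. That acetyl group is the acyl group of this shift. Its carbonyl carbon, C8, bears a methyl group and a doubly bonded oxygen. So N5 has three carbon neighbours, and N3 has two.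

Which bonds have to change? C8-N3 forms and C8-N5 breaks. In the same step, N5-C1 rises to a double bond and C1-N3 drops to a single bond. What stays in place? C8 keeps its methyl group and its oxygen, and C1 keeps its methyl group and both nitrogens. Each nitrogen keeps its own substituent as well: the phenyl group on N3, the methyl group on N5.

And what is new on the right, in `C/[N:5]=[C:1](\C)[N:3]([C:8](C)=O)c1ccccc1`? The acetyl group now stands on N3, beside the phenyl group, and N5 bears the double bond to C1. You are looking at two isomers, each an amidine with an acetyl group on one nitrogen.

Barriers from the reactant at its lowest located minimum, in electronic energy, in the gas phase, on geometries optimised at B3LYP-D3(BJ)/def2-SVP. 31.6 kcal/mol at B3LYP-D3(BJ)/def2-SVP, 32.6 kcal/mol at ωB97M-V/def2-TZVP: this step's barrier moves by +1.0 kcal/mol between the two. Its class, 49 steps computed alike, has a median of +1.4 kcal/mol for that change, with eight of ten from +0.8 kcal/mol to +2.0 kcal/mol: this step lies inside that span. The barrier at B3LYP-D3(BJ)/def2-SVP with the class's median added came within 0.6 kcal/mol of the barrier at ωB97M-V/def2-TZVP in eight of ten or more of these steps: allow for as much on a next step of the class. For this step too the sum came within the allowance: 33.0 kcal/mol, 0.4 kcal/mol from its barrier at ωB97M-V/def2-TZVP; with nothing added the two barriers lie 1.0 kcal/mol apart; this step is one of the 49 steps counted.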